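`C[C:8]#[CH:7].C1CC1[S:4][OH:5]>>C/[CH:8]=[CH:7]/[S@:4](C1CC1)=[O:5]`

`C[C:8]#[CH:7].N#CC[S:4][OH:5]>>C/[CH:8]=[CH:7]/[S@@:4](CC#N)=[O:5]`

As drawn, from left to right, either reaction is a syn addition of a sulfenic acid to an alkyne over five centres, giving the vinyl sulfoxide.

Same in both, the cyclopropyl member and the cyanomethyl member: the alkyne partner is propyne, with terminal carbon C7 carrying one hydrogen and internal carbon C8 carrying the methyl group. The other partner is a sulfenic acid, with S4 bonded to O5 and O5 bonded to H5. Bond changes, once for both: O5-H5 breaks, C8-H5 forms and C7-S4 forms. C8-C7 is triple in propyne and double in the product; S4-O5 is single in the sulfenic acid and, as drawn, double in the product. The one changed group is the carbon substituent on S4: a three-membered ring joined through one ring carbon in the cyclopropyl member, a methylene carrying a cyano group in the cyanomethyl member. It stands directly on S4, an atom that gains a bond. Products: vinyl sulfoxides, with S4 bonded to C7, O5 and the changed group, and C8 carrying the former H5 and the methyl group.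

The barriers are given in electronic energy, in the gas phase; both levels use one set of geometries, optimised at B3LYP-D3(BJ)/def2-SVP; both members' barriers are counted from the separated molecules; at 1.0 kcal/mol or less a gap counts as too close to call.

At B3LYP/def2-SVP the barrier is 17.6 kcal/mol for the cyclopropyl member and 19.0 kcal/mol for the cyanomethyl member; between the two lies a gap of 1.4 kcal/mol, the cyclopropyl member being the lower.

The cyclopropyl member comes to a barrier of 11.8 kcal/mol at B3LYP-D3(BJ)/def2-SVP, the cyanomethyl member to one of 13.1 kcal/mol; between the two lies a gap of 1.3 kcal/mol, the cyclopropyl member being the lower.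

The change from B3LYP/def2-SVP to B3LYP-D3(BJ)/def2-SVP moves the cyclopropyl member's barrier by -5.8 kcal/mol and the cyanomethyl member's by -5.9 kcal/mol; with its sign, as the cyanomethyl member's barrier less the cyclopropyl member's, the gap reads +1.4 kcal/mol and then +1.3 kcal/mol: a move of 0.1 kcal/mol.

With 274 pairs of 197 reactions of this class counted, by size, the median move is 6.4 kcal/mol for a barrier and 0.5 kcal/mol for a gap, and eight gaps of ten move by 1.0 kcal/mol or less; the order that is called at B3LYP/def2-SVP, in 125 pairs, stands at B3LYP-D3(BJ)/def2-SVP in 93, is turned round in 1 and is too close to call in 31; this pair is one of those counted.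

When a further pair of the class is taken up, carry the gap over from B3LYP/def2-SVP to B3LYP-D3(BJ)/def2-SVP unchanged and allow 1.0 kcal/mol, which covers eight cases of ten; the barriers themselves move at least twice as far: 6.4 kcal/mol in the median against 0.5 kcal/mol; these numbers leave aside how near either level comes to the truth.

This pair's gap moves by 0.1 kcal/mol, within the allowance of 1.0 kcal/mol; and the order stands: the lower barrier is the cyclopropyl member's at B3LYP/def2-SVP and at B3LYP-D3(BJ)/def2-SVP.

How often such an estimate holds was counted on some computed cases of the class; for further cases it may hold less often.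

B3LYP-D3(BJ)/def2-SVP puts the barriers too low: on the same geometries ωB97M-V/def2-TZVP gives 19.0 kcal/mol for the cyclopropyl member and 19.3 kcal/mol for the cyanomethyl member. By those values the two barriers are too close to rank.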